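`CC(=O)[N-:3][N+:2](C)=[CH2:9].Fc1ccc([C:7]#[CH:6])cc1>>CC(=O)[N:3]1[N:2](C)[CH2:9][C:7](c2ccc(F)cc2)=[CH:6]1`

`CC(=O)[N-:3][N+:2](C)=[CH2:9].COB(OC)[C:7]#[CH:6]>>COB(OC)[C:7]1=[CH:6][N:3](C(C)=O)[N:2](C)[CH2:9]1`

The two reactions drawn here belong to one class: read from left to right, each is a 1,3-dipolar cycloaddition of an azomethine imine to an alkyne.

The two structures differ at one position: C7 of the alkyne carries a 4-fluorophenyl group in the 4-fluorophenyl member and a dimethoxyboryl group in the dimethoxyboryl member. The aryl group joins C7 through a ring carbon, and its fluorine stands para to that carbon. The boryl group joins C7 through boron, which bears two methoxy groups. The other alkyne carbon, C6, bears a hydrogen in both members. The partner of each alkyne is the same azomethine imine. Its methylene carbon C9 is double-bonded to N2, which carries a methyl group and a formal positive charge; N2 is bonded to N3, which carries an acetyl group and a formal negative charge. In both members two new bonds form, C9-C7 and N3-C6, and no bond is drawn as breaking. C9-N2 drops to a single bond, and C7-C6 drops to a double bond. The changed group stands directly on a reacting atom: C7 is the atom that receives the new bond to C9. Each product is a neutral five-membered ring of two adjacent nitrogens and three carbons, with one carbon-carbon double bond. In that ring, C6 and C7 share the double bond, C9 is a methylene carbon between N2 and C7, and N2 and N3 keep their methyl and acetyl groups.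

The geometries come from B3LYP-D3(BJ)/def2-SVP for both kinds of energy, the harmonic frequencies from the same level; both members' barriers are counted from the separated molecules; which barrier is the lower is said only for gaps over 1.0 kcal/mol; the numbers compared are barriers at B3LYP-D3(BJ)/def2-SVP in the gas phase; for the free energies every molecule counts as an ideal gas at 1 atm and 298.15 K; from two separated molecules a barrier in free energy also counts the free motion that is lost when the two move as one at the saddle point, which the electronic energy leaves out.

The 4-fluorophenyl member's barrier stands at 8.5 kcal/mol and the dimethoxyboryl member's at 4.0 kcal/mol in electronic energy: the dimethoxyboryl member has the lower barrier, by 4.5 kcal/mol.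

The barriers in free energy are 21.0 kcal/mol for the 4-fluorophenyl member and 17.0 kcal/mol for the dimethoxyboryl member; the gap is 4.0 kcal/mol, and the lower barrier is the dimethoxyboryl member's.

From electronic energy to free energy the 4-fluorophenyl member's barrier moves by +12.5 kcal/mol and the dimethoxyboryl member's by +13.0 kcal/mol: the gap (the dimethoxyboryl member's barrier less the 4-fluorophenyl member's) goes from -4.5 kcal/mol to -4.0 kcal/mol and so moves by 0.5 kcal/mol.

Taking the counted pairs of the class together, 150 pairs of 171 reactions, the same change of the kind of energy moves a barrier by 13.8 kcal/mol in the median and a pair's gap by 0.6 kcal/mol, sizes without sign; eight of ten gaps move by 1.0 kcal/mol or less; the order that is called in electronic energy, in 104 pairs, stands in free energy in 91, is turned round in none and is too close to call in 13; this pair is one of those counted.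

With a further pair of the class in view, the gap in free energy is estimated as the gap in electronic energy, plus or minus 1.0 kcal/mol in eight cases of ten; against a gap's 0.6 kcal/mol, a barrier's own median move is 13.8 kcal/mol: twice as much or more; these numbers are on the change of the kind of energy alone, not on how true the harmonic treatment is.

With 0.5 kcal/mol, the move of this pair's gap lies within the allowance of 1.0 kcal/mol; and the order stands: the lower barrier is the dimethoxyboryl member's in electronic energy and in free energy.

How often such an estimate holds was counted on some computed cases of the class; for further cases it may hold less often.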